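What barrier does the substrate face in its step with the allyl bromide, and how long are the two changing bonds at the transition state?

The forecaster could see the structures, the bonds that change, the level and the medium, and it could see no number of the calculation. It was shown this reaction: `C([C@@H]1[C@H]([C@@H](O)C[N:1]1Cc1nc2ccccc2cc1)O)O.C([CH2:8][Br:2])=C>>C=C[CH2:8][N@+:1]1(Cc2ccc3ccccc3n2)C[C@H](O)[C@H](O)[C@H]1CO.[Br-:2]`. In kind, the step is a halide displacement at carbon by a tertiary amine. N1 is a ring nitrogen with three carbon neighbours, and one of them links it to the quinoline ring. The ring also carries two hydroxyl groups, and a ring carbon next to N1 carries a hydroxymethyl group. C8 bears Br2 and stands next to the vinyl group. N1-C8 forms and C8-Br2 breaks, which leaves a cation and a bromide anion from two neutral partners.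

The forecaster reasoned that the separating charges would have nothing around them to stabilise them, and that the transition state should carry ion-pair character. It expected help from the vinyl group, whose overlap with the partly empty orbital at C8 should bring the barrier below that of a simple alkyl bromide. The forecaster thought the substituents at N1 would make the approach to C8 costly. The forecaster judged the hydroxyl groups to be the most important feature, since they could reach the departing bromide and stabilise it from within the molecule. It concluded that the barrier should lie somewhat below that of a bare tertiary amine with a simple alkyl bromide. The forecaster expected C8-Br2 to be stretched clearly past its normal length, given the ionic character. The forecaster expected N1-C8 to be clearly longer than a finished bond, because the substituents at N1 and the allylic stabilisation should both favour a looser centre.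

The source of energies and coordinates is the neural network potential OrbMol v2. Numbers mean gas-phase electronic energy, measured from the two partners' complex, where nothing else is named. For this step the computation finds a barrier that comes to 26.3 kcal/mol. The blind forecast of 19.0 kcal/mol for the barrier lay 7.3 kcal/mol too low. One initial conformer stands behind the barrier.

Now the geometry of the saddle point. The three reacting atoms stand with N1-C8-Br2 at 162° at the transition state. The charges and the Wiberg bond orders come from GFN2-xTB. The two changing bonds carry a bond order of 0.36 for N1-C8 at the saddle point and a bond order of 0.43 for C8-Br2.

Turning to the lengths, the breaking bond shows C8-Br2 measuring 1.96 Å at the path's start and C8-Br2 at 2.60 Å at the transition state. The forecast of 2.50 Å for C8-Br2 ended up 0.10 Å too short. The new bond shows N1-C8 at 1.53 Å in the path's last minimum and N1-C8 at 1.96 Å in the transition structure. The guess of 2.08 Å for N1-C8 proved 0.12 Å too long. The potential was built to copy ωB97M-V in def2-TZVPD.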